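Looking at `Br/[CH:4]=[CH:3]/[CH:9]=[CH2:2].COc1ccccc1[CH:7]=[O:5]>>COc1ccccc1[C@H:7]1[CH2:2][CH:9]=[CH:3][C@@H:4](Br)[O:5]1`, the forecaster reasoned that the bromodiene would hand over its four-carbon unit and the carbonyl group of the aryl aldehyde its two atoms. The step drawn here, read from left to right, is a hetero-Diels-Alder reaction of a diene with a heterodienophile. Partner A is `[CH2:2]=[CH:9]/[CH:3]=[CH:4]/Br`, which bears C2, C3, C4 and C9, and partner B is `COc1ccccc1[CH:7]=[O:5]`, which bears O5 and C7.

The drawing can be read without any computer. C2 is the bare methylene end of the chain, and C4 is the end that carries the bromine. C7 is the carbonyl carbon, joined to the aryl ring, and O5 is its oxygen. Two bonds form, C2-C7 and C4-O5, and the product is a ring of six atoms: C7, C2, C9, C3, C4 and O5. C9-C3 rises to a double bond, while C2-C9, C3-C4 and C7-O5 each drop to a single bond. The bromine stays on C4, and the methoxy group stays on the aryl ring.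

The forecaster judged the aldehyde a poor partner for a diene. The bromine might pull electrons inductively and give a little back through its lone pairs. The methoxy group was thought to donate into the aryl ring and, mistakenly, to leave the carbonyl group alone; from the ortho position its donation reaches the carbonyl group too. It reasoned that neither group would activate the pairing strongly. The forecaster argued that the loss of freedom when two molecules combine would add a further cost to the free energy barrier. The forecaster inferred a barrier from those two costs.

For the lengths, the forecaster reasoned that C7 would be the electrophilic end of the carbonyl group and that C2 would be the nucleophilic end of the diene. Electron flow toward C7 should make the C2-C7 contact the tighter of the two. The oxygen would have to bond to the carbon already carrying bromine, and that C4-O5 contact should stay long. The forecaster concluded that bond making would stand roughly midway overall, and it judged the transition state central.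

Energies come next, and unless something else is named, barriers are counted from the separated molecules and given in free energy (low modes after Grimme, 1 atm), in the gas phase, at ωB97M-V/def2-TZVP//B3LYP-D3(BJ)/def2-SVP. Start with the two ends of the path: the drawn step carries a -6.6 kcal/mol reaction energy in free energy (low modes after Grimme, 1 atm) between the separate, relaxed molecules of the two sides at ωB97M-V/def2-TZVP//B3LYP-D3(BJ)/def2-SVP in the gas phase. How high is the climb between them? The calculation gives a barrier of 40.1 kcal/mol in free energy (low modes after Grimme, 1 atm) above the separated molecules at ωB97M-V/def2-TZVP//B3LYP-D3(BJ)/def2-SVP in the gas phase. The blind forecast of 33.0 kcal/mol for the barrier in free energy (low modes after Grimme, 1 atm) above the separated molecules at ωB97M-V/def2-TZVP//B3LYP-D3(BJ)/def2-SVP in the gas phase came out 7.1 kcal/mol too low.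

Across the two partners, the gap from the HOMO of partner B to the LUMO of partner A at B3LYP-D3(BJ)/def2-SVP, 5.2 eV, is larger than the gap from the HOMO of partner A to the LUMO of partner B at B3LYP-D3(BJ)/def2-SVP, 4.7 eV.

What does the saddle point look like? The transition state is the endo one, with the reacting atoms in a ring of six. It has a single imaginary frequency of 593i cm-1, and along the path the bonds change in one stage. The product holds C2-C7 at 1.54 Å at the product end of the path, and the saddle point has C2-C7 at 2.02 Å at the transition state. The forecast of 2.05 Å for C2-C7 came out 0.03 Å too long, which counts as a hit. At the other new bond, the product holds C4-O5 at 1.36 Å at the product end of the path, and the saddle point has C4-O5 at 1.98 Å at the transition state. The forecast of 2.40 Å for C4-O5 came out 0.42 Å too long.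

Lengths are one measure, and electrons give another. Charges are IAO charges and bond orders are Wiberg bond orders in the IAO basis, at B3LYP-D3(BJ)/def2-SVP. The two new bonds stand as C2-C7 with a bond order of 0.48 at the transition state and C4-O5 with a bond order of 0.40. The carbonyl group has C7-O5 with a bond order of 1.37. Along the four-carbon chain stand C2-C9 with a bond order of 1.37, C9-C3 with a bond order of 1.46 and C3-C4 with a bond order of 1.40.

Between the two molecules, partner A has given up 0.19 e of charge at the transition state, and partner B has taken up 0.19 e of charge at the transition state. Atom by atom, the bromine-bearing end starts with a charge of -0.19 e on C4 at the reactant end of the path and stands at a charge of -0.06 e on C4 at the transition state. The carbonyl carbon starts with a charge of 0.25 e on C7 at the reactant end of the path and stands at a charge of 0.15 e on C7 at the transition state. Its oxygen starts with a charge of -0.41 e on O5 at the reactant end of the path and stands at a charge of -0.45 e on O5 at the transition state.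

Turning to the motion across the saddle point, C2-C7 makes up 68% of the stretching of the two forming bonds in the imaginary mode, and C4-O5 makes up 32% of the stretching of the two forming bonds in the imaginary mode.

How far have the bonds come? C2-C7 has made 49% of its change in bond order at the transition state, and C4-O5 has made 36% of its change in bond order. On average the two forming bonds stand at 43% of their change in bond order, and the structure has a synchronicity of 0.85 at the transition state. The blind forecast that the transition state would be central holds: the transition state is central.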